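The forecaster's first thought on seeing the structures was that the six reacting atoms should trade their bonds around one ring, in a single pass. What can be read from the drawings alone? Partner A is `[CH2:3]=[C:4]([CH3:5])C#N`, which bears C3, C4, C5 and H5, and partner B is `[CH2:7]=[CH2:9]`, which bears C7 and C9. The whole change is `N#C[C:4](=[CH2:3])[CH3:5].[CH2:7]=[CH2:9]>>N#C[C:4]([CH2:3][CH2:9][CH3:7])=[CH2:5]`. Two bonds are made: C3-C9 forms between the two molecules, and C7-H5 forms as the hydrogen arrives on the other carbon of partner B. C5-H5 breaks. In the drawn structures C3-C4 drops to a single bond and C4-C5 rises to a double bond, while C9-C7 drops to a single bond. The cyano group stays on C4 throughout.

How high should the climb be? The forecaster reasoned that the cyano group on C4 would pull electron density out of the double bond of partner A and so would weaken the push from C3 toward C9. It reasoned that partner B would offer no pull of its own to make up for that. The forecaster thought that the same cyano group might ease the departure of H5 from C5. With neither partner suited to the other, the barrier was expected to sit where that of a plain alkene with the same partner B would sit.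

Where along the path should the saddle point lie? The forecaster argued that trading a pi bond for a sigma bond would release some energy but not a great deal, so the saddle point should be central. For the hydrogen it expected the transfer to be the most advanced part of the change. It guessed that the stretched C5-H5 bond would still be the shorter of the two contacts of H5, with the forming C7-H5 contact expected to be only slightly longer.

Now to what has to be known, one item at a time. What does the ring look like at the top? At the saddle point the reacting atoms form a ring of six atoms, and along the path the bonds change in one stage. How long was the bond to hydrogen at the outset? The optimised structure has a C5-H5 distance of 1.10 Å at the reactant end of the path. How long is it at the top? There the geometry shows a C5-H5 distance of 1.28 Å at the transition state. On this breaking bond, the forecast of 1.36 Å for C5-H5 was 0.08 Å too long, which counts as a hit. And the other side of the hydrogen? The same geometry has a C7-H5 distance of 1.52 Å. The forecast of 1.42 Å for C7-H5 was 0.10 Å too short, which counts as a hit. The carbon-carbon contact completes the set, with a C3-C9 distance of 2.04 Å.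

Lengths alone do not say how much bonding is present, and a second measure is needed. A definition comes with it: by bond order is meant the Wiberg bond order in the IAO basis, by charge the IAO charge, at B3LYP-D3(BJ)/def2-SVP. By that measure C5-H5 has covered 38% of the way to its product bond order at the transition state, and C7-H5 has covered 36% of the way to its product bond order. For the carbon-carbon bond, C3-C9 has covered 51% of the way to its product bond order. By this measure C3-C9 leads both bonds to H5, so the guess that the hydrogen transfer would be the most advanced part does not hold. What do the three amount to as one figure? Here on average the three forming and breaking bonds stand at 41% of their change in bond order. As to the place of the saddle point on the path, the blind forecast that the transition state would be central holds: the saddle point is central.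

What remains is the height, and a height means nothing until its convention is fixed: what follows is electronic energy at ωB97M-V/def2-TZVP on geometries from B3LYP-D3(BJ)/def2-SVP in the gas phase wherever nothing else is named, with each barrier counted from the complex of the two partners. What does the reaction yield from end to end? The calculation gives a reaction energy in electronic energy between the minima at the two ends of the path at ωB97M-V/def2-TZVP//B3LYP-D3(BJ)/def2-SVP in the gas phase that comes to -24.9 kcal/mol. What does each partner pay to reach the top? In the computed decomposition, the 28.2 kcal/mol of electronic energy to distort partner A, the 13.6 kcal/mol of electronic energy to distort partner B and the electronic interaction energy of -17.4 kcal/mol between them add up to the barrier of 24.4 kcal/mol in electronic energy above the separated molecules at B3LYP-D3(BJ)/def2-SVP in the gas phase. Counted from the complex, the climb comes out as a barrier of 34.6 kcal/mol in electronic energy above the complex of the two partners at ωB97M-V/def2-TZVP//B3LYP-D3(BJ)/def2-SVP in the gas phase. Against that figure, the blind forecast of 37.0 kcal/mol for the barrier in electronic energy above the complex of the two partners at ωB97M-V/def2-TZVP//B3LYP-D3(BJ)/def2-SVP in the gas phase was 2.4 kcal/mol too high.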